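Which number should I call the barrier of this step? The answer depends on what you count, so let us begin with the drawing and then take one saddle point through its numbers.

Here is the step as drawn: `C[C:2]1=[CH:8]CC[CH:4]=[CH:3]1.C[C:9]#[C:7]C#N>>C[C:2]1=[CH:3][C@@H:4]2CC[C@H:8]1[C:7](C#N)=[C:9]2C`. In the six-membered ring of `C[C:2]1=[CH:8]CC[CH:4]=[CH:3]1`, C2 carries a methyl group and is bonded to C8, and C3 links C2 to C4. In `C[C:9]#[C:7]C#N`, C7 carries the cyano group and C9 carries a methyl group. Two bonds form: C8-C7 and C4-C9. C2-C3 rises to a double bond, C8-C2 and C3-C4 each drop to a single bond, and C7-C9 drops from a triple to a double bond.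

The step drawn here, read from left to right, is a Diels-Alder reaction with an alkyne as the dienophile.

The forecaster reasoned that a diene held by its ring would pay no conformational price. It reasoned that the methyl group on C9 should make the alkyne less electron-poor, and that this should raise the barrier a little. The forecaster expected energy to be released because three pi bonds would be traded for two sigma bonds and one pi bond. It also expected the cyano group to lose part of its conjugation, which would give some of that energy back.

Now to the saddle point itself. What follows is electronic energy at ωB97M-V/def2-TZVP on geometries from B3LYP-D3(BJ)/def2-SVP in the gas phase, with each barrier counted from the separated molecules, wherever nothing else is named. The calculation finds a barrier that comes to 22.1 kcal/mol in electronic energy above the separated molecules at ωB97M-V/def2-TZVP//B3LYP-D3(BJ)/def2-SVP in the gas phase. On the height of the barrier: the blind forecast of 23.0 kcal/mol for the barrier in electronic energy above the separated molecules at ωB97M-V/def2-TZVP//B3LYP-D3(BJ)/def2-SVP in the gas phase turned out 0.9 kcal/mol too high, which counts as a hit.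

Let us now change what is counted, one term at a time. Zero-point energy is the energy of vibration that a molecule keeps even in its lowest vibrational state. With zero-point energy included, the step shows a barrier that comes to 23.4 kcal/mol in electronic energy with zero-point energy above the separated molecules at ωB97M-V/def2-TZVP//B3LYP-D3(BJ)/def2-SVP in the gas phase. Enthalpy gives a barrier that comes to 23.0 kcal/mol in enthalpy above the separated molecules at ωB97M-V/def2-TZVP//B3LYP-D3(BJ)/def2-SVP in the gas phase.

Next comes a barrier that comes to 34.8 kcal/mol in free energy (harmonic, 1 atm) above the separated molecules at ωB97M-V/def2-TZVP//B3LYP-D3(BJ)/def2-SVP in the gas phase. Handling the low modes differently brings a barrier that comes to 35.5 kcal/mol in free energy (low modes after Grimme, 1 atm) above the separated molecules at ωB97M-V/def2-TZVP//B3LYP-D3(BJ)/def2-SVP in the gas phase. With the standard state changed as well, the step has a barrier that comes to 33.6 kcal/mol in free energy (low modes after Grimme, 1 M) above the separated molecules at ωB97M-V/def2-TZVP//B3LYP-D3(BJ)/def2-SVP in the gas phase.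

Now keep the structures and change the method. One set of structures, the saddle point and the minima on both sides as optimised at B3LYP-D3(BJ)/def2-SVP, gives a barrier in electronic energy above the separated molecules in the gas phase of 16.3 kcal/mol at B3LYP-D3(BJ)/def2-SVP, 19.6 kcal/mol at M06-2X/6-31G(d), 21.1 kcal/mol at ωB97X-D/def2-SVP, 23.6 kcal/mol at ωB97X-D/def2-TZVP and 22.1 kcal/mol at ωB97M-V/def2-TZVP.

One last swap concerns the surroundings of the molecules. At B3LYP-D3(BJ)/def2-SVP, in electronic energy, the SMD (solvation model based on density) continuum model of toluene in place of the gas phase raises the barrier, counted from the separated molecules, by 1.4 kcal/mol.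

Where does the step lead? The path ends with a reaction energy of -50.1 kcal/mol in electronic energy between the minima at the two ends of the path at ωB97M-V/def2-TZVP//B3LYP-D3(BJ)/def2-SVP in the gas phase. The calculation reports a reaction energy of -54.8 kcal/mol in electronic energy between the separate, relaxed molecules of the two sides at ωB97M-V/def2-TZVP//B3LYP-D3(BJ)/def2-SVP in the gas phase. The blind forecast of -48.0 kcal/mol for the reaction energy in electronic energy between the separate, relaxed molecules of the two sides at ωB97M-V/def2-TZVP//B3LYP-D3(BJ)/def2-SVP in the gas phase turned out 6.8 kcal/mol too high.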